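Notes to self, so I can rebuild this step from the drawing alone: `O=C[C@H]1[C@H](Cl)[C@@H:1]2[CH:9]=[CH:6][C@H:7]1[C:8](=O)[O:5]2>>O=[C:8]=[O:5].O=C[C@H]1[C@H](Cl)[CH:1]=[CH:9][CH:6]=[CH:7]1`. C1 carries O5 and is bonded to the carbon bearing chlorine. C7 carries C8 and is bonded to the carbon bearing the aldehyde group. C8 is a carbonyl carbon, bound to O5 on its other side, so the ester unit forms a two-atom bridge between C7 and C1. A second link between C1 and C7 runs through C9 and C6, which share the ring double bond. The third link runs through the carbons with the chlorine and the aldehyde group.

Now across the arrow. C7-C8 and C1-O5 break, and the bridge is lost as carbon dioxide. O5-C8 rises to a double bond. C6-C9 drops to a single bond. C7-C6 and C9-C1 each rise to a double bond. What remains is a six-membered carbon ring with two double bonds, with the chlorine and the aldehyde group still in place.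

As drawn, from left to right, this step is a retro-Diels-Alder loss of carbon dioxide from the bicyclic adduct of a 2-pyrone and an alkene.

The saddle point and the minima on both sides were optimised at B3LYP-D3(BJ)/def2-SVP; every other level here is a single point on those geometries. Open questions for later me: how high is the barrier at the geometry's own level, what does each other level do to that number, and what does each level give for the reaction energy? Does the sign of the reaction energy stay the same from level to level?

Unless something else is named, barriers are counted from the reactant at its lowest located minimum and given in electronic energy, in the gas phase, at B3LYP-D3(BJ)/def2-SVP.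

Shifts first, beginning with a change of functional on the same basis set. Set against B3LYP-D3(BJ)/def2-SVP, PBE0-D3(BJ)/def2-SVP//B3LYP-D3(BJ)/def2-SVP raises the barrier, counted from the reactant at its lowest located minimum, by 5.6 kcal/mol; both barriers are in electronic energy in the gas phase. A second functional on that basis set comes next. Set against B3LYP-D3(BJ)/def2-SVP, ωB97X-D/def2-SVP//B3LYP-D3(BJ)/def2-SVP raises the barrier, counted from the reactant at its lowest located minimum, by 7.5 kcal/mol; both barriers are in electronic energy in the gas phase. Then that functional stays and the basis set changes. Set against B3LYP-D3(BJ)/def2-SVP, ωB97X-D/def2-TZVP//B3LYP-D3(BJ)/def2-SVP raises the barrier, counted from the reactant at its lowest located minimum, by 5.1 kcal/mol; both barriers are in electronic energy in the gas phase. One further basis set for the same functional remains. Set against B3LYP-D3(BJ)/def2-SVP, ωB97X-D/6-311+G(d,p)//B3LYP-D3(BJ)/def2-SVP raises the barrier, counted from the reactant at its lowest located minimum, by 4.3 kcal/mol; both barriers are in electronic energy in the gas phase.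

Now the barriers themselves, taking the levels in the same sequence. The reference number for the step is a 31.5 kcal/mol barrier in electronic energy above the reactant at its lowest located minimum at B3LYP-D3(BJ)/def2-SVP in the gas phase. The first single point gives a 37.1 kcal/mol barrier in electronic energy above the reactant at its lowest located minimum at PBE0-D3(BJ)/def2-SVP//B3LYP-D3(BJ)/def2-SVP in the gas phase. Next in line stands a 39.0 kcal/mol barrier in electronic energy above the reactant at its lowest located minimum at ωB97X-D/def2-SVP//B3LYP-D3(BJ)/def2-SVP in the gas phase. The calculation then shows a 36.6 kcal/mol barrier in electronic energy above the reactant at its lowest located minimum at ωB97X-D/def2-TZVP//B3LYP-D3(BJ)/def2-SVP in the gas phase. Last of the four comes a 35.8 kcal/mol barrier in electronic energy above the reactant at its lowest located minimum at ωB97X-D/6-311+G(d,p)//B3LYP-D3(BJ)/def2-SVP in the gas phase.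

That leaves the two ends of the step, the bicyclic reactant on one side and carbon dioxide with the ring product on the other. The reference level assigns the loss of carbon dioxide a reaction energy of -5.9 kcal/mol in electronic energy between the separate, relaxed molecules of the two sides at B3LYP-D3(BJ)/def2-SVP in the gas phase. The first single point has a reaction energy of 1.5 kcal/mol in electronic energy between the separate, relaxed molecules of the two sides at PBE0-D3(BJ)/def2-SVP//B3LYP-D3(BJ)/def2-SVP in the gas phase. Next in line stands a reaction energy of -2.5 kcal/mol in electronic energy between the separate, relaxed molecules of the two sides at ωB97X-D/def2-SVP//B3LYP-D3(BJ)/def2-SVP in the gas phase. After it comes a reaction energy of -8.7 kcal/mol in electronic energy between the separate, relaxed molecules of the two sides at ωB97X-D/def2-TZVP//B3LYP-D3(BJ)/def2-SVP in the gas phase. The sequence closes with a reaction energy of -8.0 kcal/mol in electronic energy between the separate, relaxed molecules of the two sides at ωB97X-D/6-311+G(d,p)//B3LYP-D3(BJ)/def2-SVP in the gas phase.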